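`[CH:7]#[N+:2][CH2-:6].CO/[CH:1]=[CH:9]/C>>CO[C@H:1]1[CH2:6][N:2]=[CH:7][C@@H:9]1C`

`[CH:7]#[N+:2][CH2-:6].C/[CH:9]=[CH:1]/C>>C[C@@H:9]1[CH:7]=[N:2][CH2:6][C@H:1]1C`

Each of the two reactions drawn here, read from left to right, is a 1,3-dipolar cycloaddition of a nitrile ylide to an alkene.

The methoxy member and the methyl member share the same nitrile ylide, in which the methine carbon C7 is triply bonded to the positively charged nitrogen N2, and N2 carries the negatively charged methylene carbon C6. They also share an alkene double bond C9-C1, with a methyl group on C9. In both reactions two bonds form, C7-C9 and C6-C1, and none breaks; C9-C1 drops to a single bond, and the carbon-nitrogen triple bond becomes a double bond. The one group that is changed sits on C1, an atom that gains a bond: a methoxy group, joined through its oxygen, in the methoxy member, and a methyl group in the methyl member. Each product is a five-membered ring of C1, C6, N2, C7 and C9, with the nitrogen double-bonded to C7 and the two substituents on the neighbouring carbons C1 and C9.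

Each structure is optimised at B3LYP-D3(BJ)/def2-SVP, and the harmonic frequencies are computed on it at the same level; the level and the medium stay the same throughout: B3LYP-D3(BJ)/def2-SVP, in the gas phase; both members' barriers are counted from the separated molecules; a gap is called only where it is larger than 1.0 kcal/mol; for the free energies every molecule counts as an ideal gas at 1 atm and 298.15 K; from two separated molecules a barrier in free energy also counts the free motion that is lost when the two move as one at the saddle point, which the electronic energy leaves out.

In electronic energy, the methoxy member has a barrier of 10.6 kcal/mol and the methyl member one of 7.9 kcal/mol: the two lie 2.7 kcal/mol apart, and the methyl member has the lower barrier.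

The barriers in free energy are 23.2 kcal/mol for the methoxy member and 20.5 kcal/mol for the methyl member; between the two lies a gap of 2.7 kcal/mol, the methyl member being the lower.

The barriers move by +12.6 kcal/mol for the methoxy member and by +12.6 kcal/mol for the methyl member between electronic energy and free energy; the gap, the methyl member's barrier less the methoxy member's, stays at -2.7 kcal/mol: unchanged to the tenth.

Taking the counted pairs of the class together, 84 pairs of 96 reactions, barriers move by 13.1 kcal/mol in the median, gaps by 0.3 kcal/mol, each taken without its sign; in eight of ten pairs the gap moves by 0.7 kcal/mol at most; where the gap is called in electronic energy, in 57 pairs, the order holds in free energy in 55, turns in none and is too close to call in 2; this pair is among those counted.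

When a further pair of the class is taken up, carry the gap over from electronic energy to free energy unchanged and allow 0.7 kcal/mol, which covers eight cases of ten; the barriers themselves move at least twice as far: 13.1 kcal/mol in the median against 0.3 kcal/mol; what is counted is what the change of the kind of energy does to a pair's gap, not the error of the harmonic treatment.

The gap of this pair moves by 0.0 kcal/mol, which lies within the 0.7 kcal/mol that covers eight cases of ten; the methyl member has the lower barrier in electronic energy and in free energy alike: the order holds.

How often such an estimate holds was counted on some computed cases of the class; for further cases it may hold less often.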